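How does the nitrogen of my amine end up on the carbon that holds the bromine, and what does the climb look like?

Take it slowly; the drawing already answers part of your question. Let us begin at the reactant end of the path, where each bond is as drawn on the left of the arrow. On one side stands the amine `C[N:6](C)CC1CC1`. N6 carries two methyl groups and a methylene group, and that methylene group links it to a three-membered carbon ring. N6 has no formal charge. On the other side stands `CC(=O)[CH2:2][Br:7]`, a chain of three carbons with a carbonyl group in the middle. Its methylene carbon, C2, is bonded to the carbonyl carbon and to Br7.

Here is the whole step, with its labels: `C[N:6](C)CC1CC1.CC(=O)[CH2:2][Br:7]>>CC(=O)[CH2:2][N+:6](C)(C)CC1CC1.[Br-:7]`.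

The step drawn here, read from left to right, is a Menshutkin reaction (an amine with an alkyl halide).

Now read the two sides against each other. On the right stand two products, the cation `CC(=O)[CH2:2][N+:6](C)(C)CC1CC1` and the anion `[Br-:7]`. N6 now holds four carbon groups and a formal positive charge, and the bromine stands alone with a formal negative charge. Follow the labels: C2 of the bromide is the same atom as C2 of the cation, now bonded to N6. So N6-C2 forms and C2-Br7 breaks. The carbonyl group, the methyl groups and the ring are drawn the same on both sides.

What the drawing leaves open is the energy and the geometry along the way, and for those we turn to the calculation. Barriers are counted from the complex of the two partners; the geometries were optimised in that medium too; unless something else is named they are given in electronic energy, in a conductor-like polarizable continuum model of acetonitrile, at B3LYP-D3(BJ)/ma-def2-SVP (with p functions on hydrogen). Bond orders are Wiberg bond orders in the IAO basis and charges are IAO charges.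

Now let us walk along the path. Where does the transition state lie? The transition state lies at 39% of the stretch of the path in which the bonds change. Judged by how far the bond changes have come, the transition state is early.

How high does that transition state stand? The calculation puts the climb at a barrier of 7.4 kcal/mol in electronic energy above the complex of the two partners at B3LYP-D3(BJ)/ma-def2-SVP (with p functions on hydrogen) in a conductor-like polarizable continuum model of acetonitrile. Right beside it stands a barrier of 12.9 kcal/mol in electronic energy above the complex of the two partners at ωB97M-V/def2-TZVP//B3LYP-D3(BJ)/ma-def2-SVP (with p functions on hydrogen) in a conductor-like polarizable continuum model of acetonitrile. The path has a single stage.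

What do N6-C2 and C2-Br7 look like past that saddle point? At 50% of the stretch of the path in which the bonds change the electronic energy at B3LYP-D3(BJ)/ma-def2-SVP (with p functions on hydrogen) in a conductor-like polarizable continuum model of acetonitrile is 6.4 kcal/mol above the complex of the two partners, with N6-C2 at 2.15 Å (bond order 0.40), C2-Br7 at 2.48 Å (0.39).

Stay with N6, C2 and Br7 for one more look. At 98% of that stretch the energy is -15.4 kcal/mol, with N6-C2 at 1.61 Å (bond order 0.86), C2-Br7 at 2.93 Å (0.05). The point at 98% of that stretch is not the path's end: its energy stands 10.8 kcal/mol above the minimum at the product end of the path. The calculation gives a -26.2 kcal/mol reaction energy in electronic energy between the minima at the two ends of the path at B3LYP-D3(BJ)/ma-def2-SVP (with p functions on hydrogen) in a conductor-like polarizable continuum model of acetonitrile.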